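Let us begin with what is drawn on the board. The ring `C[c:3]1[n:4][n:1][cH:5][n:11][n:2]1` carries a methyl group on C3 and a hydrogen on C5, and nitrogen atoms stand on both sides of each of these carbons. The first alkene, `COB(OC)/[CH:7]=[CH:10]/C`, has a dimethoxyboryl group on C7 and a methyl group on C10. The second alkene, `C/[CH:7]=[CH:10]/C`, has a methyl group on each of these carbons. We write the first reaction out in full as `C[c:3]1[n:4][n:1][cH:5][n:11][n:2]1.COB(OC)/[CH:7]=[CH:10]/C>>COB(OC)[C@@H:7]1[C@:3]2(C)[N:4]=[N:1][C@@H:5]([N:11]=[N:2]2)[C@H:10]1C`. In both reactions two bonds form, C3-C7 and C5-C10. The one change we make is the group on C7, and that group sits directly on an atom that gains a bond.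

What might we expect from these structures alone? The forecaster reasoned that the ring would act as the electron acceptor and the alkene as the donor. It reasoned that the barrier should depend mainly on how well the alkene can push electron density into the ring. The forecaster expected only the push of alkyl groups from the methyl member. The forecaster argued that the carbon-boron bond should feed the alkene pi system, and that the two oxygens should quench the empty orbital on boron. The forecaster pictured a weak contact between a lone pair on N4 and boron. The forecaster concluded that the dimethoxyboryl member would have the lower barrier, and it guessed a size for the gap.

Energies are given in electronic energy at ωB97M-V/def2-TZVP//B3LYP-D3(BJ)/def2-SVP in the gas phase, unless something else is named, and a barrier is counted from the separated molecules. The blind forecast that the dimethoxyboryl member would have the lower barrier holds: the barrier in electronic energy above the separated molecules at ωB97M-V/def2-TZVP//B3LYP-D3(BJ)/def2-SVP in the gas phase for the dimethoxyboryl member, 13.3 kcal/mol, is lower than that for the methyl member, 14.5 kcal/mol. Put as a difference, the barrier in electronic energy above the separated molecules at ωB97M-V/def2-TZVP//B3LYP-D3(BJ)/def2-SVP in the gas phase of the dimethoxyboryl member lies 1.2 kcal/mol below that of the methyl member. As for the size of that difference, the blind forecast of 2.0 kcal/mol for the gap by which the dimethoxyboryl member would lie below the other, both barriers taken in electronic energy above the separated molecules at ωB97M-V/def2-TZVP//B3LYP-D3(BJ)/def2-SVP in the gas phase, came out 0.8 kcal/mol too large, which counts as a hit.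

Now we turn to the two transition states. By bond order is meant the Wiberg bond order in the IAO basis, by charge the IAO charge, at B3LYP-D3(BJ)/def2-SVP. We ask first about the two forming bonds, C3-C7 and C5-C10. In the calculation, C5-C10 and C3-C7 are about equally far along at the transition state of the dimethoxyboryl member, and C5-C10 and C3-C7 are about equally far along at the transition state of the methyl member. Setting the members side by side, the two members are about the same in the share of its change in bond order that C3-C7 has made, the share of its change in bond order that C5-C10 has made, the charge on C3 and the charge on C5, all at the transition state.

What about the alkene carbons themselves? At the atom that carries our change, the charge on C7 at the transition state of the dimethoxyboryl member, -0.26 e, is more negative than that at the transition state of the methyl member, -0.10 e. Across the alkene at its neighbour, the charge on C10 at the transition state of the methyl member, -0.10 e, is more negative than that at the transition state of the dimethoxyboryl member, -0.07 e.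

Where does each step end? The products are `COB(OC)[C@H]1[C@H](C)[C@H]2N=N[C@]1(C)N=N2` for the dimethoxyboryl member and `C[C@@H]1[C@H]2N=N[C@](C)(N=N2)[C@H]1C` for the methyl member. Between the two ends of the step, the reaction energy in electronic energy between the separate, relaxed molecules of the two sides at ωB97M-V/def2-TZVP//B3LYP-D3(BJ)/def2-SVP in the gas phase for the dimethoxyboryl member, -22.7 kcal/mol, is higher than that for the methyl member, -25.3 kcal/mol. For a last look at the barriers, the barrier in electronic energy above the separated molecules at B3LYP-D3(BJ)/def2-SVP in the gas phase for the methyl member, 10.4 kcal/mol, is higher than that for the dimethoxyboryl member, 8.0 kcal/mol.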